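`[O:6]=C(N[C@H:1]([C:7]([N:5]1[CH2:3]CC[C@H:4]1c1ncc(-c2ccc(-c3ccccc3)cc2)[nH:9]1)=[O:2])[CH3:8])OC(C)(C)C`

A pyrrolidine ring forms the centre of this molecule. Its carbon C4 carries an imidazole ring, which in turn bears a biphenyl group, and its nitrogen N5 is acylated by an alanine residue whose amine is capped as a tert-butyl carbamate. `[O:6]=C(N[C@H:1]([C:7]([N:5]1[CH2:3]CC[C@H:4]1c1ncc(-c2ccc(-c3ccccc3)cc2)[nH:9]1)=[O:2])[CH3:8])OC(C)(C)C` The moving part is the link C7-N5, between the carbonyl carbon C7 and the ring nitrogen. No bond forms or breaks: this is a turn about the carbon-nitrogen bond in a tertiary amide. The imidazole nitrogen holds the named hydrogen H9, the carbamate carbonyl oxygen is O6, and O2 belongs to the amide carbonyl. The energies and geometries were taken from a neural network potential named OrbMol v2. At the outset C3 stands on the side of O2, and at the finish C4 does.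

The forecaster read C7-N5 as the partial double bond of a proline-like tertiary amide, with the start as the cis-type rotamer that put the encumbered ring carbon C4 beside the alanine carbon C1. The forecaster judged the end form the better of the pair, for there C1 and its carbamate faced the less hindered C3 and H9 could reach O2, the amide's strongest acceptor, and such a contact seemed to count in vacuum. The start still had resources, the imidazole being able to hold O6 or accept the carbamate hydrogen, and the forecast therefore settled on a moderate preference for the end rather than a large gap. At the saddle the forecaster pictured nitrogen donation into the carbonyl lost, N5 pyramidalised and the axis stretched almost to a single bond. Gas-phase tertiary amides seemed to call for a fairly high barrier, which relief from twisting and the lost polar stabilisation of the planar form would trim somewhat. Any hydrogen bond present at the start would have to be strained or broken, though, which added some cost, and the forecaster held to a fairly high figure.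

The potential was fitted to ωB97M-V with def2-TZVPD. The search ran from minimum to minimum across a single saddle point. Gas-phase electronic energy is meant, counted from the first minimum. The step crosses a barrier of 1.4 kcal/mol. The barrier is that of a single starting conformer. The step ends 10.9 kcal/mol below its start, leaving a barrier of 12.3 kcal/mol for the way back. Just one of the two paths over the top was calculated. The guess for the barrier, 17.0 kcal/mol, came out 15.6 kcal/mol too high. The forecast of -3.0 kcal/mol for end minus start turned out 7.9 kcal/mol too high.

The dihedral angle O2-C7-N5-C3 runs from about 5° through 47° at the top to about 170°, and the torsion angle O2-C7-N5-C4 moves from about -125° through -68° at the top to about 0°. At the top C3 and C4 straddle the carbonyl plane and lean toward O2. At the top C7-N5 comes to 1.43 Å; it is 1.38 Å at the outset and 1.35 Å at the finish. For the axis at the saddle point the forecast stood at 1.44 Å, 0.01 Å too long. The total of the bond angles around N5 goes from 343° at the outset to about 325° at the top and to 359° at the finish. At the top C7-O2 reads 1.20 Å; it is 1.22 Å at the outset and 1.23 Å at the finish. The imidazole hydrogen changes partners along the path. The contact H9···O6 goes from 1.9 Å through 2.0 Å at the top to 3.6 Å. At the top the contact H9···O2 measures 3.1 Å; it is 4.5 Å at the outset and 2.0 Å at the finish. The group joined through C1-C7 turns as well: the torsion C8-C1-C7-O2 is about -170° at the outset, 142° at the top and about 110° at the finish.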